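The question is how high the barrier of the step `O=[S:6]1(=O)[CH2:8][CH:5]=[CH:7][C:9](c2ccoc2)=[CH:10][CH2:2]1>>O=[S:6]=O.c1cc(/[C:9](=[CH:7]/[CH:5]=[CH2:8])[CH:10]=[CH2:2])co1` lies and what its transition state looks like. The forecaster could see the structures and the bonds that change, and it could see no number of the calculation. The step drawn here, read from left to right, is a cheletropic loss of sulfur dioxide from a 2,7-dihydrothiepine 1,1-dioxide to a hexa-1,3,5-triene whose middle double bond is cis along the chain.

The drawn reactant is a seven-membered ring. S6 stands in it between the methylene carbons C2 and C8, and it bears two oxygen atoms. The ring has double bonds at C5-C7 and C9-C10, and the furyl group stands on C9. C8-S6 and C2-S6 break, and sulfur dioxide leaves. C8-C5, C7-C9 and C10-C2 each rise to a double bond, while C5-C7 and C9-C10 each drop to a single bond.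

The forecaster reasoned that the two ring double bonds would hold the methylene carbons roughly where the triene would want them. It reasoned that sulfur dioxide would make a very stable departing fragment. It expected the furyl group on C9 to stabilize the developing triene further. The forecaster concluded that the fragment should leave readily. It expected better allylic delocalization on the C2 side, through C10 toward C9 and its furyl group. It expected C2-S6 to run ahead and to be the longer of the two bonds at the transition state. C8-S6 should lag, with only the unsubstituted double bond between C5 and C7 beside C8. Both bonds should stretch clearly beyond a normal bonding distance and stay short of full separation. The forecaster concluded that the transition state should be central.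

Now to the calculation. Unless something else is named, an energy here is an electronic energy at ωB97M-V/def2-TZVP on geometries from B3LYP-D3(BJ)/def2-SVP in the gas phase, and a barrier is counted from the reactant at its lowest located minimum. The balance of the step is a 22.0 kcal/mol reaction energy in electronic energy between the separate, relaxed molecules of the two sides at ωB97M-V/def2-TZVP//B3LYP-D3(BJ)/def2-SVP in the gas phase. The path to the products runs over a barrier in electronic energy above the reactant at its lowest located minimum at ωB97M-V/def2-TZVP//B3LYP-D3(BJ)/def2-SVP in the gas phase that comes to 37.5 kcal/mol. The blind forecast of 22.0 kcal/mol for the barrier in electronic energy above the reactant at its lowest located minimum at ωB97M-V/def2-TZVP//B3LYP-D3(BJ)/def2-SVP in the gas phase came out 15.5 kcal/mol too low.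

The next matter is the geometry of the two bonds to sulfur. The C8 side shows a C8-S6 distance of 1.85 Å at the reactant end of the path and a C8-S6 distance of 2.22 Å at the transition state. The forecast of 2.28 Å for C8-S6 came out 0.06 Å too long, which counts as a hit. The C2 side shows a C2-S6 distance of 1.85 Å at the reactant end of the path and a C2-S6 distance of 2.54 Å at the transition state. The forecast of 2.45 Å for C2-S6 came out 0.09 Å too short, which counts as a hit.

What remains is how far the electrons have moved at the saddle point, and for that bond orders are Wiberg bond orders in the IAO basis and charges are IAO charges, at B3LYP-D3(BJ)/def2-SVP. Of the two bonds to sulfur, the bond order of C8-S6 at the transition state, 0.36, is larger than that of C2-S6, 0.19. The bonds drawn double in the triene show C8-C5 with a bond order of 1.41 at the transition state, C7-C9 with a bond order of 1.41 and C10-C2 with a bond order of 1.61. The two drawn double in the ring show C5-C7 with a bond order of 1.39 and C9-C10 with a bond order of 1.25. On the sulfur atom the calculation finds a charge of 1.90 e on S6 at the reactant end of the path and a charge of 1.47 e on S6 at the transition state. Along the path the bonds change in one stage, with a synchronicity of 0.84 at the transition state. C8-S6 has covered 54% of the way to its product bond order at the transition state, and C2-S6 has covered 74% of the way to its product bond order. C2-S6 is further along than C8-S6 at the transition state. The two breaking bonds have made 64% of their change in bond order on average at the transition state. The blind forecast that the transition state would be central does not hold: the transition state is late.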